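The bonds to be made in `CC(C)(C)[CH:1]=[N+:6]=[N-:3].CC(=O)[C:9]#[CH:7]>>CC(=O)[C:9]1=[CH:7][C@@H:1](C(C)(C)C)[N:6]=[N:3]1` are C1-C7 and N3-C9, and no pair of atoms bonded on the left comes apart on the right. The step drawn here, read from left to right, is a 1,3-dipolar cycloaddition of a diazo compound to an alkyne. On the left stand two molecules. The diazo compound `CC(C)(C)[CH:1]=[N+:6]=[N-:3]` has a chain of three atoms, C1, N6 and N3: C1 bears one hydrogen and a tert-butyl group and is doubly bonded to N6, which carries the formal positive charge, while the terminal N3 carries the formal negative charge. The alkyne `[CH:7]#[C:9]C(C)=O` has a triple bond between C7 and C9: C7 bears one hydrogen, and C9 bears an acetyl group. On the right stands one molecule, `CC(=O)[C:9]1=[CH:7][C@@H:1](C(C)(C)C)[N:6]=[N:3]1`, with a ring of five atoms in which the acetyl-bearing C9 is bonded to N3 and the hydrogen-bearing C7 to C1. C1-N6 drops to a single bond. C7-C9 drops to a double bond. C1 has four single bonds in the product, to hydrogen, the tert-butyl group, N6 and C7, and is drawn as a stereocentre of one configuration. The product carries no formal charges. The comparison is of electronic energies in the gas phase; a reaction energy is the difference between the separate, relaxed molecules of the two sides; only the level of the energy changes: the geometries are those of B3LYP-D3(BJ)/def2-SVP. The reaction energy of this step is -61.6 kcal/mol at B3LYP-D3(BJ)/def2-SVP, -63.5 kcal/mol at ωB97M-V/def2-TZVP: a shift of -1.9 kcal/mol. In this class, with 479 steps counted, the shift has its median at -2.4 kcal/mol; -4.2 kcal/mol to -0.6 kcal/mol holds eight of ten; this step, one of those counted, lies inside that span. For a further step of this class, the class's rule gives its reaction energy at ωB97M-V/def2-TZVP as the one at B3LYP-D3(BJ)/def2-SVP less 2.4 kcal/mol, give or take 1.8 kcal/mol (how far the span above reaches from its median); the margin tells how well the one level can stand in for the other in this class, not how accurate either is. Applied to this step, the rule turns -61.6 kcal/mol into -64.0 kcal/mol (less 2.4 kcal/mol), against -63.5 kcal/mol at ωB97M-V/def2-TZVP; the difference, 0.5 kcal/mol, is inside the margin.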